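`O=C1CC[N+:2](=[CH2:9])[N-:4]1.C1CC1[CH:7]=[CH2:3]>>O=C1CC[N:2]2[CH2:9][C@H:7](C3CC3)[CH2:3][N:4]12`

`O=C1CC[N+:2](=[CH2:9])[N-:4]1.CC(=O)O[CH:7]=[CH2:3]>>CC(=O)O[C@H:7]1[CH2:9][N:2]2CCC(=O)[N:4]2[CH2:3]1`

The two reactions shown share their class: either one, taken from left to right as drawn, is a 1,3-dipolar cycloaddition of an azomethine imine to an alkene.

Same in the cyclopropyl member and the acetoxy member: the left-hand side has one azomethine imine, a five-membered ring of a carbonyl carbon, two methylene groups and two neighbouring nitrogens, with a methylene end outside the ring. N2 has the positive charge and a double bond to C9; N4 has the negative charge. Its partner on the left is an alkene with one substituent, the double bond running between C7 and C3, and C3 is the terminal methylene. Each right-hand side is one neutral molecule: two five-membered rings sharing a nitrogen-nitrogen bond. Two bonds are new on the right, C9-C7 and N4-C3. C9-N2 drops to a single bond, and C7-C3 drops to a single bond. The one changed group sits on C7, an atom whose bonds change, on both sides of each reaction. In the cyclopropyl member it is a cyclopropyl ring, joined to C7 through a ring carbon; in the acetoxy member it is an acetoxy group, joined to C7 through its ester oxygen. On the right, C7 is a ring atom bonded to C9 and C3, and the group stands outside the new ring.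

Which member has the lower, that is the more negative, reaction energy is said only for differences above 1.0 kcal/mol; the same structures, those optimised in the gas phase, are used in both media; a reaction energy is, for both members, the difference between the separate, relaxed molecules of the two sides, left-hand side subtracted from right-hand side; the level B3LYP-D3(BJ)/def2-SVP and electronic energy are common to the four reaction energies.

In the gas phase the reaction energy of the cyclopropyl member is -41.8 kcal/mol and that of the acetoxy member -42.7 kcal/mol, 0.9 kcal/mol from each other: no lower member is named.

In a conductor-like polarizable continuum model of acetonitrile the cyclopropyl member shows a reaction energy of -35.3 kcal/mol, the acetoxy member one of -36.4 kcal/mol, so that the acetoxy member lies 1.1 kcal/mol lower.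

Run the acetoxy member's reaction forwards and the cyclopropyl member's backwards, on paper: the energy of that exchange is the acetoxy member's reaction energy less the cyclopropyl member's.

The shifts from the gas phase to the conductor-like model of acetonitrile are +6.5 kcal/mol (the cyclopropyl member) and +6.3 kcal/mol (the acetoxy member); that takes the difference from -0.9 kcal/mol to -1.1 kcal/mol: a change of 0.2 kcal/mol.

For 113 counted pairs from 146 reactions of the class, by size, reaction energies shift by 4.2 kcal/mol in the median and differences change by 1.0 kcal/mol; eight in ten differences change by no more than 1.7 kcal/mol; ranking is possible in the gas phase for 82 pairs: in the conductor-like model of acetonitrile the ranking comes out the same in 71, opposite in 1, too close to call in 10; the pairs counted for the class include this pair.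

Given a further pair from this class, the difference in the gas phase is kept as the estimate in the conductor-like model of acetonitrile, with 1.7 kcal/mol either way covering eight cases out of ten; the ranking is kept in 71 of 82 ranked pairs; single reaction energies are shifted at least twice as much, 4.2 kcal/mol against 1.0 kcal/mol in the median; the 1.7 kcal/mol reflects how the differences scatter, not how accurate the continuum model is.

Carried over unchanged, this pair's difference would be off by 0.2 kcal/mol, within the 1.7 kcal/mol allowed; in the gas phase no lower member can be named, while in the conductor-like model of acetonitrile the acetoxy member lies lower.

How often such an estimate holds was counted on some computed cases of the class; for further cases it may hold less often.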